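Notes to self on this step. Two bonds have to be made in `Cc1cccc([C:1]#[N+:7][S-:6])c1.C[C:3]#[CH:9]>>Cc1cccc(-[c:1]2[n:7][s:6][c:3](C)[cH:9]2)c1`: C1-C9 and S6-C3. No bond has to break outright. The other two bonds in play are C1-N7 and C9-C3: both are drawn as triple bonds on the left, and both stand inside a ring on the right.

Reading the left side: C1 carries the aryl ring, whose methyl group sits meta to it. The chain runs C1, N7, S6, with a formal plus charge on N7 and a formal minus charge on S6. In the alkyne, C3 carries a methyl group and C9 carries the one hydrogen. Reading the right side: the drawn product has a new five-membered ring. Going round it, the atoms are C1, N7, S6, C3, C9, and back to C1. So S6 meets the methyl-bearing carbon, and C1 meets the hydrogen-bearing one. The aryl ring stays on C1, the methyl group on C3, the hydrogen on C9.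

The step drawn here, read from left to right, is a 1,3-dipolar cycloaddition of a nitrile sulfide to an alkyne.

Conventions, for my later self: barriers are counted from the complex of the two partners; unless something else is named they are given in electronic energy, in the gas phase, at B3LYP-D3(BJ)/def2-SVP. Also, the bond orders are of Wiberg's kind, in the IAO basis and the charges are IAO charges.

How high does the path go on the way to the new ring? The calculation finds a barrier in electronic energy above the complex of the two partners at B3LYP-D3(BJ)/def2-SVP in the gas phase that comes to 14.1 kcal/mol. Right beside it stands a barrier in electronic energy above the complex of the two partners at ωB97M-V/def2-TZVP//B3LYP-D3(BJ)/def2-SVP in the gas phase that comes to 17.1 kcal/mol.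

Where does the transition state lie? The transition state comes at 21% of the stretch of the path in which the bonds change. Judged by how far the bond changes have come, the transition state is early.

And how does the path run? The path runs in one stage.

Now the atoms to watch are C1 with C9 and S6 with C3: at 25% of the stretch of the path in which the bonds change the electronic energy at B3LYP-D3(BJ)/def2-SVP in the gas phase is 13.9 kcal/mol above the complex of the two partners, with C1-C9 at 2.19 Å (bond order 0.30), S6-C3 at 2.80 Å (0.23).

Do the two new bonds change together or one after the other? C1-C9 reaches half of its change at 40% of the stretch of the path in which the bonds change, and S6-C3 reaches half of its change at 49% of that stretch.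

Back to the same two atom pairs, C1 with C9 and S6 with C3: at 100% of the stretch of the path in which the bonds change the electronic energy at B3LYP-D3(BJ)/def2-SVP in the gas phase is 65.4 kcal/mol below the complex of the two partners, with C1-C9 at 1.47 Å (bond order 1.18), S6-C3 at 1.88 Å (1.09).

Worth noting: the point at 100% of that stretch is not the path's end: its energy stands 7.3 kcal/mol above the minimum at the product end of the path. The step comes out with a reaction energy of -72.7 kcal/mol in electronic energy between the minima at the two ends of the path at B3LYP-D3(BJ)/def2-SVP in the gas phase.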